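`C[CH2:7][OH:8].FC(F)[C:2](c1ccncc1)=[O:1]>>C[CH:7]=[O:8].FC(F)[C@H:2](c1ccncc1)[OH:1]`

`C[CH2:7][OH:8].FC(F)[C:2](C1OCCO1)=[O:1]>>C[CH:7]=[O:8].FC(F)[C@@H:2](C1OCCO1)[OH:1]`

Each of the two reactions drawn here, read from left to right, is an uncatalysed transfer of two hydrogens from an alcohol to a carbonyl group.

Both the 4-pyridyl member and the 1,3-dioxolan-2-yl member start from ethanol, and in both this alcohol gives up two hydrogens: H7 on C7 and H8 on O8. Each partner is a ketone with a difluoromethyl group on the carbonyl carbon C2, whose oxygen is O1. Two bonds form, H7-C2 and H8-O1, and two break, H7-C7 and O8-H8. C7-O8 rises to a double bond and C2-O1 drops to a single bond. One group differs between the two ketones. In the 4-pyridyl member it is a pyridine ring, six atoms with one nitrogen, joined through the ring carbon opposite that nitrogen. In the 1,3-dioxolan-2-yl member it is a saturated ring of five atoms, two of them oxygens, joined through the carbon between those oxygens. In each member this group is bonded directly to C2, the atom that receives H7. Neither ring holds an atom that gains or loses a bond. The products are acetaldehyde from ethanol and, from each ketone, a secondary alcohol in which C2 carries the former H7, O1 with the former H8, the difluoromethyl group and the varied ring.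

The geometries come from B3LYP-D3(BJ)/def2-SVP for both levels; two barriers that lie 1.0 kcal/mol or less apart count as too close to call; the barriers are told in electronic energy, in the gas phase; for either member a barrier is the height above the separated molecules.

At B3LYP-D3(BJ)/def2-SVP the calculation gives 16.9 kcal/mol for the 4-pyridyl member and 9.5 kcal/mol for the 1,3-dioxolan-2-yl member; the 1,3-dioxolan-2-yl member's is the lower by 7.4 kcal/mol.

The 4-pyridyl member's barrier stands at 25.9 kcal/mol and the 1,3-dioxolan-2-yl member's at 19.8 kcal/mol at ωB97M-V/def2-TZVP: the 1,3-dioxolan-2-yl member has the lower one, by 6.1 kcal/mol.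

The barriers move by +9.0 kcal/mol for the 4-pyridyl member and by +10.3 kcal/mol for the 1,3-dioxolan-2-yl member between B3LYP-D3(BJ)/def2-SVP and ωB97M-V/def2-TZVP; the gap between the two, counted as the 1,3-dioxolan-2-yl member's barrier less the 4-pyridyl member's, changes from -7.4 kcal/mol to -6.1 kcal/mol, by 1.3 kcal/mol.

Across 250 counted pairs of 226 reactions in this class, a gap moves by 0.4 kcal/mol in the median where a barrier moves by 9.1 kcal/mol (sizes alone), and by 0.8 kcal/mol or less in eight pairs of ten; among the 136 pairs with a called gap at B3LYP-D3(BJ)/def2-SVP the order is the same at ωB97M-V/def2-TZVP for 101, the other way round for none and too close to call for 35; the count holds this pair too.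

With a further pair of the class in view, the gap at ωB97M-V/def2-TZVP is usually found within 0.8 kcal/mol of the gap at B3LYP-D3(BJ)/def2-SVP; a single barrier is another matter: its median move, 9.1 kcal/mol, is at least twice the gap's, 0.4 kcal/mol; how true either level is lies outside these numbers.

With 1.3 kcal/mol, the move of this pair's gap lies beyond the 0.8 kcal/mol that eight of ten keep; and the order stands: the lower barrier is the 1,3-dioxolan-2-yl member's at B3LYP-D3(BJ)/def2-SVP and at ωB97M-V/def2-TZVP.

How often such an estimate holds was counted on some computed cases of the class; for further cases it may hold less often.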